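A: Look at what sits on the reacting atoms in `C[C:9](=O)[O:5]/[C:6](C)=[CH:1]\[C:3](C)=[N:2]\CC#N>>C[C:9](=O)[N:2](CC#N)/[C:3](C)=[CH:1]\[C:6](C)=[O:5]`. On the left, O5 carries an acyl group: C9 bears a methyl group and a carbonyl oxygen. O5 itself stands on C6, which has a methyl group and a double bond to C1. C1 links to C3, which holds a methyl group and a double bond to N2, and N2 carries a methylene group with the cyano group on it.

B: And on the right?

A: The acyl group stands on N2, beside that methylene group. N2-C9 forms and O5-C9 breaks. C6-O5 rises to a double bond and C3-C1 rises to a double bond, while N2-C3 drops to a single bond and C1-C6 drops to a single bond.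

B: What class of step is that?

A: The step drawn here, read from left to right, is a 1,5-shift of an acyl group from oxygen to nitrogen.

B: Where do the structures come from?

A: The saddle point and the minima on both sides were optimised at B3LYP-D3(BJ)/def2-SVP. Every other level is a single point on those geometries.

B: Then two questions are open. How high is the barrier for C9 to pass from O5 to N2, and how far does that number differ from level to level?

A: A word on the figures: energies are given in electronic energy at B3LYP-D3(BJ)/def2-SVP in the gas phase, unless something else is named, and a barrier is counted from the reactant at its lowest located minimum.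

B: Give me the barrier at each level.

A: On the geometries optimised at B3LYP-D3(BJ)/def2-SVP, the saddle point's and those of the minima on both sides, the barrier in electronic energy above the reactant at its lowest located minimum in the gas phase comes to 5.8 kcal/mol at B3LYP-D3(BJ)/def2-SVP, 8.1 kcal/mol at B3LYP/6-31G(d), 7.3 kcal/mol at B3LYP/def2-SVP, 6.6 kcal/mol at B3LYP-D3(BJ)/6-31G(d), 7.5 kcal/mol at B3LYP-D3(BJ)/def2-TZVP and 8.7 kcal/mol at ωB97X-D/def2-TZVP.

B: Now the reaction energy. What stands at the geometry's own level?

A: The step from left to right comes with a reaction energy in electronic energy between the separate, relaxed molecules of the two sides at B3LYP-D3(BJ)/def2-SVP in the gas phase that comes to -10.7 kcal/mol. Next comes a reaction energy in electronic energy between the separate, relaxed molecules of the two sides at B3LYP/6-31G(d)//B3LYP-D3(BJ)/def2-SVP in the gas phase that comes to -8.1 kcal/mol. Beside it stands a reaction energy in electronic energy between the separate, relaxed molecules of the two sides at B3LYP/def2-SVP//B3LYP-D3(BJ)/def2-SVP in the gas phase that comes to -9.1 kcal/mol.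

B: And the remaining three levels?

A: The step has a reaction energy in electronic energy between the separate, relaxed molecules of the two sides at B3LYP-D3(BJ)/6-31G(d)//B3LYP-D3(BJ)/def2-SVP in the gas phase that comes to -9.7 kcal/mol. Then comes a reaction energy in electronic energy between the separate, relaxed molecules of the two sides at B3LYP-D3(BJ)/def2-TZVP//B3LYP-D3(BJ)/def2-SVP in the gas phase that comes to -9.4 kcal/mol. The last entry is a reaction energy in electronic energy between the separate, relaxed molecules of the two sides at ωB97X-D/def2-TZVP//B3LYP-D3(BJ)/def2-SVP in the gas phase that comes to -9.8 kcal/mol.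

B: Back to the barrier, level by level, in the same order. What is the shift for the opening one?

A: Set against B3LYP-D3(BJ)/def2-SVP, B3LYP/6-31G(d)//B3LYP-D3(BJ)/def2-SVP raises the barrier, counted from the reactant at its lowest located minimum, by 2.3 kcal/mol, both in electronic energy in the gas phase.

B: And with the other basis set?

A: Set against B3LYP-D3(BJ)/def2-SVP, B3LYP/def2-SVP//B3LYP-D3(BJ)/def2-SVP raises the barrier, counted from the reactant at its lowest located minimum, by 1.5 kcal/mol, both in electronic energy in the gas phase.

B: The next pair of levels?

A: Set against B3LYP-D3(BJ)/def2-SVP, B3LYP-D3(BJ)/6-31G(d)//B3LYP-D3(BJ)/def2-SVP moves the barrier, counted from the reactant at its lowest located minimum, by 0.8 kcal/mol, which counts as about the same, both in electronic energy in the gas phase. For the one after it, set against B3LYP-D3(BJ)/def2-SVP, B3LYP-D3(BJ)/def2-TZVP//B3LYP-D3(BJ)/def2-SVP raises the barrier, counted from the reactant at its lowest located minimum, by 1.7 kcal/mol, both in electronic energy in the gas phase.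

B: That leaves one level. What is its shift?

A: Set against B3LYP-D3(BJ)/def2-SVP, ωB97X-D/def2-TZVP//B3LYP-D3(BJ)/def2-SVP raises the barrier, counted from the reactant at its lowest located minimum, by 2.9 kcal/mol, both in electronic energy in the gas phase.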